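`COC/[N:3]=[C:4](\C)[O:6][C:8](C)=O>>COC[N:3]([C:4](C)=[O:6])[C:8](C)=O`

`CC(=O)c1ccc(/[N:3]=[C:4](\C)[O:6][C:8](C)=O)cc1>>CC(=O)c1ccc([N:3]([C:8](C)=O)[C:4](C)=[O:6])cc1`

Taken from left to right as drawn, the one reaction is a Mumm rearrangement and so is the other.

Both reactions share one reacting core of four atoms, N3, C4, O6 and C8, and in both members C4 and C8 each carry a methyl group. On the left-hand side of each reaction stands a molecule with an open-chain core: N3 is double-bonded to C4, C4 is single-bonded to O6, and O6 is single-bonded to C8, a carbonyl carbon. On the right-hand side stands an isomer of that molecule: N3 is single-bonded to both C4 and C8, and each of these two carbons is a carbonyl carbon. The right-hand side has the N3-C8 bond, which the left-hand side lacks, and the O6-C8 bond is gone. C4-O6 rises to a double bond, and C4-N3 drops to a single bond. The one group changed is the group on N3. In the methoxymethyl member it is the methoxymethyl group, bonded to N3 through its methylene carbon, with the ether oxygen one carbon away from N3. In the 4-acetylphenyl member it is the 4-acetylphenyl group, bonded to N3 through a ring carbon, with its acetyl group on the ring carbon para to that one, further off from the reacting atoms. On both sides of each reaction the group stands directly on N3, one of the atoms whose bonds change.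

Which member has the lower, that is the more negative, reaction energy is said only for differences above 1.0 kcal/mol; either member's reaction energy is a difference between the reactant and the product, each at its lowest located minimum: right-hand side less left-hand side; neither the kind of energy nor the level changes: each number is an electronic reaction energy at B3LYP-D3(BJ)/def2-SVP; the structures of reactants and products were optimised once, in the gas phase, and both media use them. The reaction energies in the gas phase are -20.4 kcal/mol (the methoxymethyl member) and -13.0 kcal/mol (the 4-acetylphenyl member); the difference comes to 7.4 kcal/mol, and the lower value belongs to the methoxymethyl member. In a conductor-like polarizable continuum model of acetonitrile the reaction energy of the methoxymethyl member is -20.5 kcal/mol and that of the 4-acetylphenyl member -14.2 kcal/mol; the methoxymethyl member's reaction energy is the lower of the two, by 6.3 kcal/mol. Run the 4-acetylphenyl member's reaction forwards and the methoxymethyl member's backwards, on paper: the energy of that exchange is the 4-acetylphenyl member's reaction energy less the methoxymethyl member's. Between the gas phase and the conductor-like model of acetonitrile the shifts in reaction energy are -0.1 kcal/mol for the methoxymethyl member, -1.2 kcal/mol for the 4-acetylphenyl member; the difference was +7.4 kcal/mol and becomes +6.3 kcal/mol: a change of 1.1 kcal/mol. In this class, where 136 pairs of 109 reactions are counted, 0.7 kcal/mol is the median size of a difference's change, 0.9 kcal/mol that of a reaction energy's shift; in eight pairs out of ten the change is 1.2 kcal/mol or less; ranking is possible in the gas phase for 96 pairs: in the conductor-like model of acetonitrile the ranking comes out the same in 92, opposite in none, too close to call in 4; this pair is part of that count. If a further pair from the class is to be judged, the difference in the gas phase serves as the estimate in the conductor-like model of acetonitrile, to within 1.2 kcal/mol eight times out of ten; of the 96 ranked pairs the ranking survives in 92; single reaction energies are shifted more, but less than twice as much: 0.9 kcal/mol against 0.7 kcal/mol in the median; whether the continuum model is right in itself, these counts do not say. For this pair the rule is off by 1.1 kcal/mol, a miss within the 1.2 kcal/mol that covers eight pairs in ten; and the methoxymethyl member keeps the lower reaction energy from the gas phase to the conductor-like model of acetonitrile.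

How often such an estimate holds was counted on some computed cases of the class; for further cases it may hold less often.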